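In `CCO[C:5]1=[C:4](OC)[C@H:3]2CC[C@@H:8]1[C:9]2=[O:6]>>CCO[C:5]1=[CH:8]CC[CH:3]=[C:4]1OC.[C-:9]#[O+:6]`, an ethoxy group sits on C5 and a methoxy group on C4, the two ends of the ring double bond. C4 is bonded to C3 and C5 to C8. C3 and C8 are also the two carbons that carry the carbonyl carbon C9 as a one-atom bridge, and two methylene carbons link them on the other side.

Reading across the arrow, C3-C9 breaks and C8-C9 breaks, and C9 leaves with O6 as carbon monoxide. C3-C4 rises to a double bond, C5-C8 rises to a double bond as well, C9-O6 rises to a triple bond, and C4-C5 drops to a single bond. The step drawn here, read from left to right, is a cheletropic loss of carbon monoxide from a cyclic ketone to a diene.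

How high is the saddle point of this step, and what is the energy between its two sides? The saddle point and the minima on both sides were optimised at B3LYP-D3(BJ)/def2-SVP. Barriers are counted from the reactant at its lowest located minimum; unless something else is named they are given in electronic energy, in the gas phase, at B3LYP-D3(BJ)/def2-SVP. The calculation gives a 35.2 kcal/mol barrier in electronic energy above the reactant at its lowest located minimum at B3LYP-D3(BJ)/def2-SVP in the gas phase. The step as drawn carries a reaction energy in electronic energy between the separate, relaxed molecules of the two sides at B3LYP-D3(BJ)/def2-SVP in the gas phase that comes to 7.1 kcal/mol.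

What do other levels give on these structures? Each of them is a single point on the geometries just named. The order here goes from one basis set to the next, then on to other functionals.

Where does B3LYP/6-31G(d) place the saddle point? Its single point brings a 34.9 kcal/mol barrier in electronic energy above the reactant at its lowest located minimum at B3LYP/6-31G(d)//B3LYP-D3(BJ)/def2-SVP in the gas phase. The two sides show a reaction energy in electronic energy between the separate, relaxed molecules of the two sides at B3LYP/6-31G(d)//B3LYP-D3(BJ)/def2-SVP in the gas phase that comes to 2.9 kcal/mol. Set against B3LYP-D3(BJ)/def2-SVP, B3LYP/6-31G(d)//B3LYP-D3(BJ)/def2-SVP moves the barrier, counted from the reactant at its lowest located minimum, by 0.3 kcal/mol, which counts as about the same, both in electronic energy in the gas phase.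

What stands at B3LYP-D3(BJ)/6-31G(d)? Here the saddle point comes out with a 33.6 kcal/mol barrier in electronic energy above the reactant at its lowest located minimum at B3LYP-D3(BJ)/6-31G(d)//B3LYP-D3(BJ)/def2-SVP in the gas phase. For the step as drawn there is a reaction energy in electronic energy between the separate, relaxed molecules of the two sides at B3LYP-D3(BJ)/6-31G(d)//B3LYP-D3(BJ)/def2-SVP in the gas phase that comes to 7.4 kcal/mol. Set against B3LYP-D3(BJ)/def2-SVP, B3LYP-D3(BJ)/6-31G(d)//B3LYP-D3(BJ)/def2-SVP lowers the barrier, counted from the reactant at its lowest located minimum, by 1.6 kcal/mol, both in electronic energy in the gas phase.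

And B3LYP-D3(BJ)/def2-TZVP, the next basis set? Its single point yields a 31.9 kcal/mol barrier in electronic energy above the reactant at its lowest located minimum at B3LYP-D3(BJ)/def2-TZVP//B3LYP-D3(BJ)/def2-SVP in the gas phase. The two sides show a reaction energy in electronic energy between the separate, relaxed molecules of the two sides at B3LYP-D3(BJ)/def2-TZVP//B3LYP-D3(BJ)/def2-SVP in the gas phase that comes to 0.8 kcal/mol. Set against B3LYP-D3(BJ)/def2-SVP, B3LYP-D3(BJ)/def2-TZVP//B3LYP-D3(BJ)/def2-SVP lowers the barrier, counted from the reactant at its lowest located minimum, by 3.3 kcal/mol, both in electronic energy in the gas phase.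

Two further levels remain. What does M06-2X/6-311+G(d,p) give? The saddle point now stands at a 36.7 kcal/mol barrier in electronic energy above the reactant at its lowest located minimum at M06-2X/6-311+G(d,p)//B3LYP-D3(BJ)/def2-SVP in the gas phase. The step as drawn carries a reaction energy in electronic energy between the separate, relaxed molecules of the two sides at M06-2X/6-311+G(d,p)//B3LYP-D3(BJ)/def2-SVP in the gas phase that comes to 1.8 kcal/mol. Set against B3LYP-D3(BJ)/def2-SVP, M06-2X/6-311+G(d,p)//B3LYP-D3(BJ)/def2-SVP raises the barrier, counted from the reactant at its lowest located minimum, by 1.4 kcal/mol, both in electronic energy in the gas phase.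

What, finally, comes from PBE0-D3(BJ)/def2-SVP? Its single point brings a 41.6 kcal/mol barrier in electronic energy above the reactant at its lowest located minimum at PBE0-D3(BJ)/def2-SVP//B3LYP-D3(BJ)/def2-SVP in the gas phase. The two sides show a reaction energy in electronic energy between the separate, relaxed molecules of the two sides at PBE0-D3(BJ)/def2-SVP//B3LYP-D3(BJ)/def2-SVP in the gas phase that comes to 17.5 kcal/mol. Set against B3LYP-D3(BJ)/def2-SVP, PBE0-D3(BJ)/def2-SVP//B3LYP-D3(BJ)/def2-SVP raises the barrier, counted from the reactant at its lowest located minimum, by 6.4 kcal/mol, both in electronic energy in the gas phase.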